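How far is the barrier of this step corrected, and what margin do I keep on a further step of its class?

Take the groups from the drawing, `C=[C:8]=[C:2]=C.C[C:3](=O)[NH2:7]>>C=[C:8]([C:2](=C)[NH2:7])[C:3](C)=O`: a methyl group and a carbonyl oxygen sit on C3, right next to the amino nitrogen N7, and a methylene end sits on each of C2 and C8. The steps of one class all share one pattern of changing bonds between the same elements; in this step a carbon-carbon bond forms, a carbon-nitrogen bond forms, a carbon-nitrogen bond breaks and a carbon-carbon double bond becomes a single bond; the members are steps that start from two molecules, taken from a public data set and computed anew. The sorting looks at the changing bonds and at which of them share an atom, at nothing beyond in the molecules; the members hold up to 10 non-hydrogen atoms.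

The hydrocarbon `C=[C:8]=[C:2]=C` is butatriene, a chain of four carbons joined by three consecutive double bonds. C8 and C2 are its two inner carbons; neither bears a hydrogen, and as drawn the two are equivalent. The amide `C[C:3]([NH2:7])=O` is acetamide, with C3 as its carbonyl carbon and two hydrogens on N7.

The bond that breaks is C3-N7, the link between the carbonyl carbon and the nitrogen of the amide. At the saddle point C2, C8, C3 and N7 are the reacting atoms, and they form a ring of four atoms. In the product `C=[C:2]([NH2:7])[C:8](=C)[C:3](C)=O`, the new C3-C8 bond places the acetyl group on C8, the new N7-C2 bond places the amino group on C2, and C2-C8 drops to a single bond. This product holds all eight non-hydrogen atoms of the two molecules in one open skeleton.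

In this class two molecules meet at the saddle point; level, geometries and harmonic frequencies: B3LYP-D3(BJ)/def2-SVP; ideal gases, 298.15 K, 1 atm each; barriers count from the separated molecules. To reach a free energy of activation the electronic barrier is corrected for zero-point energy, for thermal enthalpy and, through minus the temperature times its change, for entropy. For this step the calculation gives 50.0 kcal/mol in electronic energy and 63.9 kcal/mol in free energy: its correction is +13.9 kcal/mol. Two molecules become one unit at the saddle point, so free motion turns into vibration: the entropy term alone comes to +13.8 kcal/mol. 210 steps of the class are counted: their median correction is +14.1 kcal/mol, and four of five run from +12.6 kcal/mol to +15.5 kcal/mol; this step's correction lies inside that range. An estimate for a further step of the class: its electronic barrier and 14.1 kcal/mol on top, give or take 1.5 kcal/mol; at least four counted steps in five bear that out. The rule's answer for this step is 64.1 kcal/mol, the calculated barrier 63.9 kcal/mol; they part by 0.2 kcal/mol: inside the margin.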